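`c1c(cccc1N[C@@]1(C)[CH2:7][N:2]([CH2:4]C1)[C:1](=[O:6])[CH:3]=[CH2:5])C(F)(F)F`

Beside the bond C1-N2 we find O6 and a vinyl group on the carbonyl end, and two ring methylenes, C4 and C7, on the nitrogen end: `c1c(cccc1N[C@@]1(C)[CH2:7][N:2]([CH2:4]C1)[C:1](=[O:6])[CH:3]=[CH2:5])C(F)(F)F`

The step is a turn around the carbon-nitrogen bond in a tertiary amide. The nitrogen N2 belongs to a pyrrolidine ring, and the two flanking carbons differ. C7 sits directly on the quaternary ring carbon, which carries a methyl group and an amine nitrogen, while C4 reaches that carbon through one further ring methylene. The amine nitrogen in turn holds a benzene ring with a trifluoromethyl group at its meta position, well away from the carbonyl. OrbMol v2 (a neural network potential) supplied both geometries and energies.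

The drawing leaves several things open, and we write them on the board. Which ring carbon faces O6 at each end of the motion? Where do C4 and C7 go at the top? Does N2 keep its shape there? Does the vinyl group stay put while the amide bond turns?

C4 and C7 trade places: C4 is on the side of O6 before the turn, C7 after the turn. The torsion O6-C1-N2-C4 runs from about -5° through 59° at the saddle to about 155°. The torsion angle O6-C1-N2-C7 reads -60° at the saddle point, against about -155° before the turn and about 0° after the turn. At the transition state C4 and C7 straddle the carbonyl plane and lean toward O6. C1-N2 is 1.36 Å before the turn, 1.44 Å at the saddle and 1.36 Å after the turn. The sum of the three bond angles at N2 reads about 330° at the saddle, against 354° before the turn and 356° after the turn. C1-O6 passes from 1.22 Å before the turn to 1.21 Å at the saddle and to 1.22 Å after the turn. C3-C1 turns as well on the way. The departure from flat about C3-C1 reads about 0° in the transition structure, against about 45° before the turn and about 50° after the turn. At the saddle point C1-C3 comes to 1.48 Å; it is 1.50 Å before the turn and 1.50 Å after the turn.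

The potential approximates ωB97M-V with def2-TZVPD. We now leave the geometry and turn to the energy profile along this path. Barriers count from the starting form, as gas-phase electronic energy. Climbing from the first form to the saddle point, we meet a barrier of 10.9 kcal/mol. The barrier belongs to one starting conformer. The end minus the start is 0.8 kcal/mol, too little to call one the lower. Only one of the two paths over the top was followed.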